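A: Take the reactant, `C[C:1](=O)[NH:4]/[C:9](N)=[CH:3]/C`. N4 carries the acetyl carbon C1 and is bonded to C9. C9 also bears an amino group and is double-bonded to C3, which carries a methyl group and one hydrogen.

B: And the acetyl group leaves nitrogen in both channels?

A: Yes. In both, N4-C1 breaks. In channel 1, `C[C:1](=O)[NH:4]/[C:9](N)=[CH:3]/C>>C[C:1](=O)[C@:9]1(N)[C@@H:3](C)[NH:4]1`, C1-C9 forms and N4-C3 forms, so a three-membered ring of N4, C9 and C3 closes, and C9-C3 drops to a single bond. In channel 2, `C[C:1](=O)[NH:4]/[C:9](N)=[CH:3]/C>>[H]/[N:4]=[C:9](\N)[CH:3](C)[C:1](C)=O`, C1-C3 forms, N4-C9 rises to a double bond, and C9-C3 drops to a single bond. The product there is open-chain, `[H]/N=C(\N)C(C)C(C)=O`.

B: What does the transition state look like in each?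

A: In each the reacting atoms form a ring of four atoms: C1, N4, C9 and C3.

B: What would one say from the drawings alone?

A: The forecaster reasoned that the two nitrogen groups on C9 would push electron density toward C3. It reasoned that C3 should therefore be the carbon to attack the carbonyl carbon, and that C9 should carry positive character. The forecaster argued that channel 2 would use this polarisation, and that its nitrogen would simply become an imine nitrogen next to the remaining amino group. For channel 1 the forecaster argued that the acyl group would land on the wrong carbon of the double bond, and that N4 would have to bond to a nucleophilic carbon. It also expected a penalty from the three-membered ring in the product. The forecaster expected that channel 2 would have the lower barrier.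

B: Before any figures, which convention?

A: For bonds and charges, the charges are IAO charges and the bond orders are of Wiberg's kind, in the IAO basis, at B3LYP-D3(BJ)/def2-SVP on the data set's geometries. For the energies, what follows is electronic energy at B3LYP-D3/TZVP in the gas phase wherever nothing else is named, with each barrier counted from the reactant as the data set optimised it on its own. The energies are the RGD1 data set's own, at B3LYP-D3/TZVP; the set assigned each saddle point to its reaction with a trained classifier and reports no path followed from any of them at a DFT level; bond orders and charges are ours, at B3LYP-D3(BJ)/def2-SVP on the data set's geometries.

B: How far have the bonds of channel 1 come at its saddle point?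

A: The calculation gives this much: C1-C9 has made 68% of its change in bond order at the transition state of channel 1, and N4-C3 has made 38% of its change in bond order. For the breaking bond, N4-C1 has made 28% of its change in bond order. On the two forming bonds: at the transition state of channel 1, C1-C9 is further along than N4-C3.

B: And channel 2?

A: There C1-C3 has made 45% of its change in bond order at the transition state of channel 2, and N4-C1 has made 37% of its change in bond order. On position: the transition state is central in both channels.

B: Do the charges tell the two saddle points apart?

A: On the acetyl carbon, the charge on C1 at the transition state of channel 2, 0.41 e, is more positive than that at the transition state of channel 1, 0.38 e. On nitrogen, the charge on N4 at the transition state of channel 1, -0.38 e, and that at the transition state of channel 2, -0.38 e, are about the same. For C3 the calculation gives 0.00 e on C3 at the transition state of channel 1. In the other channel it gives -0.31 e on C3 at the transition state of channel 2.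

B: What about the two product sides?

A: According to the calculation, the reaction energy in electronic energy at B3LYP-D3/TZVP in the gas phase (between the molecules of the two sides, each as the data set optimised it on its own) on channel 1, 28.3 kcal/mol, is higher than that on channel 2, 2.0 kcal/mol.

B: Now the barriers.

A: On which channel has which: the blind forecast that channel 2 would have the lower barrier holds: the barrier in electronic energy at B3LYP-D3/TZVP in the gas phase (above the reactant as the data set optimised it on its own) on channel 1, 91.9 kcal/mol, is higher than that on channel 2, 49.5 kcal/mol. The calculation finds that the barrier in electronic energy at B3LYP-D3/TZVP in the gas phase (above the reactant as the data set optimised it on its own) of channel 2 lies 42.4 kcal/mol below that of channel 1.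

B: The verdict between them?

A: By these computed barriers, channel 2 is favoured over channel 1, of the channels that the data set holds from this reactant.

B: And the size of the gap?

A: On that, the blind forecast of 14.0 kcal/mol for the gap by which channel 2 would lie below the other, both barriers taken in electronic energy at B3LYP-D3/TZVP in the gas phase (above the reactant as the data set optimised it on its own), came out 28.4 kcal/mol too small.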